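A: Read the two rings as drawn, `COC(OC)[C:6]1=[CH:2][C@@H:5](C)[N:8]=[N:1][CH2:4]1` and `CCOC(=O)[C:6]1=[CH:2][C@H:5](C)[N:8]=[N:1][CH2:4]1`. Each is a six-membered ring with a nitrogen-nitrogen double bond between N1 and N8. C4 is a methylene bound to N1, C5 carries a methyl group and is bound to N8, and C6 and C2 share the ring's carbon-carbon double bond.

B: Which bonds change?

A: C5-N8 and C4-N1 break, and the two nitrogens leave as dinitrogen. C4-C6 and C5-C2 rise to double bonds, N1-N8 rises to a triple bond, and C2-C6 drops to a single bond. An open-chain diene remains.

B: And the one change between the two reactions?

A: The group on C6: dimethoxymethyl in one member, ethoxycarbonyl in the other. C6 holds no bond to nitrogen. It sits next to C4, which loses its bond to N1, and C2 stands between C6 and C5.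

B: What would one expect from the structures alone?

A: The forecaster assumed that the saturated dimethoxymethyl group would be nearly a spectator. The forecaster reasoned that the ester would conjugate with one alkene in the reactant and with a longer carbon framework in the transition state. It expected a net stabilization of the transition state relative to the reactant. The forecaster concluded that the ethoxycarbonyl member should have the lower barrier by a gap it put a figure on.

B: Now to the calculation: unless something else is named, an energy here is an electronic energy at ωB97M-V/def2-TZVP on geometries from B3LYP-D3(BJ)/def2-SVP in the gas phase, and a barrier is counted from the reactant at its lowest located minimum. The blind forecast that the ethoxycarbonyl member would have the lower barrier holds: the barrier in electronic energy above the reactant at its lowest located minimum at ωB97M-V/def2-TZVP//B3LYP-D3(BJ)/def2-SVP in the gas phase for the dimethoxymethyl member, 18.2 kcal/mol, is higher than that for the ethoxycarbonyl member, 15.9 kcal/mol.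

A: On the size: the blind forecast of 1.5 kcal/mol for the gap by which the ethoxycarbonyl member would lie below the other, both barriers taken in electronic energy above the reactant at its lowest located minimum at ωB97M-V/def2-TZVP//B3LYP-D3(BJ)/def2-SVP in the gas phase, came out 0.8 kcal/mol too small, which counts as a hit.

B: From one member to the other, what does the calculation give?

A: The barrier in electronic energy above the reactant at its lowest located minimum at ωB97M-V/def2-TZVP//B3LYP-D3(BJ)/def2-SVP in the gas phase of the ethoxycarbonyl member lies 2.3 kcal/mol below that of the dimethoxymethyl member.

B: C6 is bonded to C4. How long is C4-N1 in each member?

A: In the calculation, C4-N1 at the transition state of the ethoxycarbonyl member, 1.77 Å, is shorter than that bond at the transition state of the dimethoxymethyl member, 1.84 Å.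

B: And C5-N8, at the methyl-bearing carbon?

A: There C5-N8 at the transition state of the ethoxycarbonyl member, 1.94 Å, is longer than that bond at the transition state of the dimethoxymethyl member, 1.86 Å.

B: How evenly do the two bonds break in each member?

A: By bond order is meant the Wiberg bond order in the IAO basis, by charge the IAO charge, at B3LYP-D3(BJ)/def2-SVP. At the transition state of the dimethoxymethyl member, C5-N8 and C4-N1 are about equally far along. For the ethoxycarbonyl member, C5-N8 at the transition state of the ethoxycarbonyl member, 1.94 Å, is longer than C4-N1, 1.77 Å.

B: Where on the path does the saddle point stand?

A: The transition state is central in both members.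

B: What about the charges on the reacting atoms?

A: The two members are about the same in the charge on C5, the charge on C4, the charge on N1 and the charge on N8, all at the transition state.

B: Where does the step end?

A: The reaction energy in electronic energy between the separate, relaxed molecules of the two sides at ωB97M-V/def2-TZVP//B3LYP-D3(BJ)/def2-SVP in the gas phase for the dimethoxymethyl member, -33.1 kcal/mol, and that for the ethoxycarbonyl member, -33.0 kcal/mol, are about the same.

B: Does the C4-N1 distance at the transition state go along with the barrier?

A: In this pair the lower barrier in electronic energy above the reactant at its lowest located minimum at ωB97M-V/def2-TZVP//B3LYP-D3(BJ)/def2-SVP in the gas phase goes with the shorter C4-N1 distance at the transition state.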